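You start where the forecaster started: with the structures, the bonds that change and the question asked. It saw no number of the calculation, and for now neither do you. Here is the step as drawn: `CN(C)C(=O)[CH:4]=[N+:7]=[N-:6].FC(F)(F)OC[C:2]#[CH:3]>>CN(C)C(=O)[C@H:4]1[N:7]=[N:6][CH:3]=[C:2]1COC(F)(F)F`. As drawn, from left to right, this step is a 1,3-dipolar cycloaddition of a diazo compound to an alkyne. Partner A is `CN(C)C(=O)[CH:4]=[N+:7]=[N-:6]`, which bears C4, N6 and N7, and partner B is `[CH:3]#[C:2]COC(F)(F)F`, which bears C2 and C3.

What can you read off the drawing? The dimethylamide group stands on C4, the carbon of the diazo unit. The trifluoromethoxymethyl arm stands on C2, and C3 is the terminal alkyne carbon with its hydrogen. C4-C2 and N6-C3 form, C4-N7 drops to a single bond, and C2-C3 drops to a double bond. A ring of five atoms closes, made of C4, N7, N6, C3 and C2.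

Now follow the forecaster. The forecaster reasoned that the dimethylamide group on C4 would withdraw electron density from the diazo unit. The forecaster judged that the arm on C2 would withdraw only mildly. What about the forming bonds? The forecaster reasoned that C4-C2 joins two substituted atoms, so it should be the longer one. The forecaster expected N6-C3 to be the shorter contact. The forecaster pictured both forming bonds still long and the alkyne still close to a triple bond. It concluded that the transition state would be early. The forecaster inferred its barrier from that pairing of an electron-poor dipole and a weakly activated alkyne. It reasoned that the count would start from the complex of the two partners, which should already hold some binding.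

Now turn to the calculation. The saddle point has a single imaginary frequency of 466i cm-1, and along the path the bonds change in one stage. How long are the forming bonds? The optimised structure shows a C4-C2 distance of 2.29 Å at the transition state. The forecast of 2.40 Å for C4-C2 turned out 0.11 Å too long, which counts as a hit. For the nitrogen-carbon contact the calculation has an N6-C3 distance of 2.21 Å, and the forecast of 2.22 Å for N6-C3 turned out 0.01 Å too long, which counts as a hit. Compare the finished ring, with a C4-C2 distance of 1.50 Å at the product end of the path and an N6-C3 distance of 1.42 Å.

One convention comes next: the bond orders are of Wiberg's kind, in the IAO basis and the charges are IAO charges, at B3LYP-D3(BJ)/def2-SVP. How far, then, have the bonds come? The forming pair shows C4-C2 with a bond order of 0.28 at the transition state and N6-C3 with a bond order of 0.30. The bonds already present in the partners stand at C2-C3 with a bond order of 2.53, C4-N7 with a bond order of 1.28 and N7-N6 with a bond order of 2.27. C4-C2 has made 28% of its change in bond order, and N6-C3 has made 26% of its change in bond order. The two forming bonds have made 27% of their change in bond order on average. C4-C2 and N6-C3 are about equally far along at the transition state. And the look of the saddle point as a whole? The blind forecast that the transition state would be early holds: this is an early transition state.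

Which way does charge travel? Partner A has given up 0.09 e of charge at the transition state, and partner B has taken up 0.09 e of charge at the transition state. And the frontier orbitals? The gap from the HOMO of partner A to the LUMO of partner B at B3LYP-D3(BJ)/def2-SVP, 6.5 eV, is larger than the gap from the HOMO of partner B to the LUMO of partner A at B3LYP-D3(BJ)/def2-SVP, 6.0 eV.

Now you need energies, and one convention governs them: unless the sentence names something else, read every energy as electronic energy at ωB97M-V/def2-TZVP on geometries from B3LYP-D3(BJ)/def2-SVP in the gas phase and every barrier as measured from the complex of the two partners. For the whole step, the calculation yields a reaction energy of -47.3 kcal/mol between the minima at the two ends of the path, in electronic energy at ωB97M-V/def2-TZVP//B3LYP-D3(BJ)/def2-SVP in the gas phase. What does it cost to bend the partners into place? Here the electronic distortion energy of partner A at B3LYP-D3(BJ)/def2-SVP in the gas phase, 22.8 kcal/mol, is larger than that of partner B, 11.1 kcal/mol. Against that stands an electronic interaction energy of -22.8 kcal/mol between the two distorted partners at the transition state at B3LYP-D3(BJ)/def2-SVP in the gas phase. The calculation also has a barrier that comes to 11.1 kcal/mol above the separated molecules, in electronic energy at B3LYP-D3(BJ)/def2-SVP in the gas phase. And the height of the climb you came for? The calculation reaches a barrier that comes to 22.3 kcal/mol above the complex of the two partners, in electronic energy at ωB97M-V/def2-TZVP//B3LYP-D3(BJ)/def2-SVP in the gas phase. The blind forecast of 14.0 kcal/mol for the barrier in electronic energy above the complex of the two partners at ωB97M-V/def2-TZVP//B3LYP-D3(BJ)/def2-SVP in the gas phase turned out 8.3 kcal/mol too low.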